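`CC(C)/[C:4](C)=[S+:5]/[O-:6].COC(=O)[CH:3]=[CH2:2]>>COC(=O)[C@H:3]1[O:6][S:5][C@@:4](C)(C(C)C)[CH2:2]1`

`COC/[C:4](C)=[S+:5]/[O-:6].COC(=O)[CH:3]=[CH2:2]>>COC[C@@:4]1(C)[S:5][O:6][C@@H:3](C(=O)OC)[CH2:2]1`

Each of the two reactions drawn here, read from left to right, is a 1,3-dipolar cycloaddition of a sulfine (a thiocarbonyl oxide) to an alkene.

Same in both: the alkene and the core of the sulfine. The alkene has its double bond between C2 and C3; C2 is a bare methylene end, and C3 carries one hydrogen and a methoxycarbonyl group, a methyl ester. The sulfine has C4 double-bonded to S5 and O6 attached to S5, with the formal positive charge on S5 and the formal negative charge on O6. C4 carries a methyl group in both. Two bonds form: C4-C2 and O6-C3. None breaks as drawn. C4-S5 drops to a single bond, and so does C2-C3. The one group changed stands on C4 beside that methyl: an isopropyl group in the isopropyl member, a methoxymethyl group in the methoxymethyl member. So the change sits directly on an atom that takes on a new bond. The products are rings of five atoms, running C4, S5, O6, C3, C2, with sulfur and oxygen now neutral. In each, C4 bears the methyl and the varied group, and C3 bears the ester.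

Two barriers that lie 1.0 kcal/mol or less apart count as too close to call; for either member a barrier is the height above the separated molecules; one set of geometries, from the gas phase, serves both media; the numbers compared are electronic energies at B3LYP-D3(BJ)/def2-SVP. In the gas phase the calculation gives 7.9 kcal/mol for the isopropyl member and 6.3 kcal/mol for the methoxymethyl member; the gap is 1.6 kcal/mol, and the lower barrier is the methoxymethyl member's. In a conductor-like polarizable continuum model of toluene the barrier is 9.2 kcal/mol for the isopropyl member and 7.6 kcal/mol for the methoxymethyl member, a gap of 1.6 kcal/mol with the methoxymethyl member as the lower. The barriers move by +1.3 kcal/mol for the isopropyl member and by +1.3 kcal/mol for the methoxymethyl member between the gas phase and the conductor-like model of toluene; the gap, the methoxymethyl member's barrier less the isopropyl member's, stays at -1.6 kcal/mol: unchanged to the tenth. Over 436 counted pairs, made of 356 reactions of this class, 1.2 kcal/mol is the median size of a barrier's move and 0.3 kcal/mol that of a gap's; eight of ten gaps move by 0.6 kcal/mol or less; where the gap is called in the gas phase, in 297 pairs, the order holds in the conductor-like model of toluene in 272, turns in none and is too close to call in 25; the count takes in this pair too. For a further pair of this class, the gap in the gas phase stands for the gap in the conductor-like model of toluene, give or take 0.6 kcal/mol in eight cases of ten; a single barrier is another matter: its median move, 1.2 kcal/mol, is at least twice the gap's, 0.3 kcal/mol; these numbers leave aside how near the continuum model comes to the truth. With 0.0 kcal/mol, the move of this pair's gap lies within the allowance of 0.6 kcal/mol; and the order stands: the lower barrier is the methoxymethyl member's in the gas phase and in the conductor-like model of toluene.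

How often such an estimate holds was counted on some computed cases of the class; for further cases it may hold less often.

The def2-SVP basis is too small for the bonds of oxidised sulfur. With the geometries unchanged, a better level, ωB97M-V/def2-TZVP, gives gas-phase barriers of 19.4 kcal/mol for the isopropyl member and 18.8 kcal/mol for the methoxymethyl member. By those values the two barriers are too close to rank. In toluene, by the same solvent shifts as above, they become 20.7 kcal/mol for the isopropyl member and 20.1 kcal/mol for the methoxymethyl member, so there the two barriers are too close to rank.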